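The bonds that change carry their labels in `C1COC(C2(C3OCCO3)C[C:3](=[O+:8][O-:1])C2)O1>>C1COC(C2(C3OCCO3)C[C:3]3(C2)[O:1][O:8]3)O1`: C3-O1 forms, and C3-O8 drops to a single bond. As drawn, from left to right, this step is a closure of a carbonyl oxide to a dioxirane. Reactant and product are isomers, with one molecule on each side and the same atoms in both. The reactant is neutral overall but is drawn with two formal charges, a plus on O8 and a minus on O1. O8 stands between C3 and O1, and its link to C3 is drawn double. O1 is the end oxygen of that chain, and the new bond reaches from this end to C3. C3 carries no hydrogen, and the number of atoms bonded to it is three on the left and four on the right. The product is drawn with no formal charge on any atom, and O1 and O8 are both plain ring oxygens there. Its new ring has three members, one carbon and two oxygens. Both molecules are built on a four-membered carbon ring. Two cyclic acetal groups, each a five-membered ring holding two oxygens, are attached to one carbon of that ring. That carbon stands opposite C3. C3 belongs to the carbon ring and to the new oxygen ring at once, and the product is a spiro compound with C3 as the shared atom. Each reaction energy is the difference between the reactant and the product, each at its lowest located minimum: what the product side has, less what the reactant side has; energies, geometries and harmonic frequencies alike come from B3LYP-D3(BJ)/def2-SVP, gas phase; the class is one in which one molecule becomes another. A correction of +0.3 kcal/mol leads from this step's reaction energy of -21.5 kcal/mol in electronic energy to -21.2 kcal/mol with zero-point energy. The correction is a change in zero-point energy, the energy that every vibration keeps even at absolute zero: as many molecules leave as entered, and what changes is how stiff the vibrations are. Over all 17,607 computed steps in which one molecule becomes another, whatever their class, none larger than 26 non-hydrogen atoms, the median of the corrections is 0.0 kcal/mol and four in five fall between -0.9 kcal/mol and +1.9 kcal/mol; a step of an unknown class can go by the rule by the count of molecules: its electronic reaction energy alone, with a margin of 1.9 kcal/mol. Within the class, over 32 counted steps, the correction has its median at +0.6 kcal/mol; +0.3 kcal/mol to +0.8 kcal/mol holds four of five; this step lies at the lower end of that range. With the class known, add 0.6 kcal/mol to a further step's electronic reaction energy to get the one with zero-point energy, with a margin of 0.3 kcal/mol (how far that range reaches from its median: at least four in five of the counted steps stay within that margin); it is the correction's spread that the margin measures: how accurate the reaction energy is at this level is another matter. This step by the count of molecules: -21.5 kcal/mol unchanged, against -21.2 kcal/mol from the calculation, a gap of 0.3 kcal/mol, inside the count's margin of 1.9 kcal/mol. By the class's rule the estimate is -21.5 kcal/mol plus 0.6 kcal/mol, or -20.9 kcal/mol: a gap of 0.3 kcal/mol to the computed -21.2 kcal/mol, inside that rule's margin of 0.3 kcal/mol; here the two rules come equally near.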